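`[Pd+:6]([c:5]1csnc1OC[C@H](O)CNC(C)(C)C)(<-[P:1](C(C)(C)C)(C(C)(C)C)c1ccccc1-c1ccccc1)<-[OH:3][B-:2]1([c:4]2ccc(F)cc2)OCCO1>>[Pd:6]([c:5]1c(nsc1)OC[C@H](O)CNC(C)(C)C)(<-[P:1](C(C)(C)C)(c1c(-c2ccccc2)cccc1)C(C)(C)C)([c:4]1ccc(cc1)F)<-[OH:3][B:2]1OCCO1` Read from its far end, the structure opens on a tert-butyl group bonded to a secondary amine nitrogen. A methylene then leads to a stereogenic carbon bearing a hydroxy group, a second methylene follows, and an ether oxygen links this chain to an isothiazole ring. In that ring sulfur and nitrogen are bonded to each other, the ether oxygen sits on the carbon beside the ring nitrogen, and the next ring carbon, C5, is bonded to Pd6. The phosphine is biphenylyl di-tert-butylphosphine, bound through P1. The metal carries a positive charge in the drawing and accepts the arrow from O3. Behind that arrow stands a boronate: B2 bears a negative charge and holds O3 as a hydroxy group, C4 of a para-fluorophenyl ring, and both oxygens of an ethylene glycol ring. Behind both geometries and energies stands a neural network potential named OrbMol v2. Across the step the para-fluorophenyl group changes owner, and the bond Pd6-C4 is completed, and C4-B2 is lost. The charges go as well: the end of the drawing has neutral palladium and neutral boron, with O3 bonded to both. In kind, the step is a transmetalation from boron to palladium. The drawing leaves the geometry open. Does the moving carbon stand apart from the metal before the step begins? C4 already touches Pd6 at the start, though the drawing shows no bond between the two. How far has the transfer advanced once the barrier is reached? At the top of the barrier Pd6-C4 comes to 2.15 Å; it is 2.36 Å in the starting form and 2.02 Å in the final form. C4-B2 is 1.64 Å in the starting form and 1.99 Å at the top of the barrier. Does boron keep its hold on O3 along the way? At the top of the barrier B2-O3 measures 1.46 Å; it is 1.55 Å in the starting form and 1.38 Å in the final form. Do C5 and P1 hold their places on the metal? Pd6-C5 is 1.98 Å at the top of the barrier, against 1.97 Å in the starting form and 1.98 Å in the final form. Pd6-P1 reads 2.38 Å at the top of the barrier, against 2.32 Å in the starting form and 2.49 Å in the final form. Which atoms face each other across the metal? At the top of the barrier C4 stands opposite P1, and O3 opposite C5. In the starting form the angle C5-Pd6-C4 is 98°, at the top of the barrier 85°, in the final form 79°. Gas-phase electronic energy is meant, counted from the first minimum, where nothing else is named. This step carries an 8.7 kcal/mol barrier in electronic energy and a barrier of 7.0 kcal/mol in free energy at 298 K, low modes after Grimme. The path was traced from a single initial conformer. The final form faces 12.9 kcal/mol in electronic energy for the reverse step. The potential imitates ωB97M-V with def2-TZVPD. Counted from the start, the final form is 4.2 kcal/mol lower in electronic energy, and the free energy of the step at 298 K comes to -6.9 kcal/mol. Only this step of the cycle was computed.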